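`Fc1cccc([CH:6]=[O+:8][BH3-:7])c1`

At the reacting carbon C6 sit one hydrogen and a benzene ring that bears a fluorine meta to C6; C6 is doubly bonded to O8, and O8 is singly bonded to the boron B7, which bears three hydrogens, H7 among them: `Fc1cccc([CH:6]=[O+:8][BH3-:7])c1>>Fc1cccc([CH2:6][O:8][BH2:7])c1`. As drawn, from left to right, this step is a hydride shift from boron to carbon in the Lewis adduct of a borane and a carbonyl compound. The left side is the adduct of meta-fluorobenzaldehyde and borane, drawn with a formal positive charge on O8 and a formal negative charge on B7. The right side is a neutral molecule with no formal charges: a fluorobenzyl group whose oxygen O8 is attached to a boron carrying two hydrogens. The one new bond is H7-C6, and the bond that is gone is B7-H7: H7 passes from B7 to C6. C6-O8 drops to a single bond. On the right, C6 is a methylene carbon with two hydrogens, the ring and O8 as its four neighbours. B7 has four neighbours on the left and three on the right, O8 and two hydrogens. By reaction energy is meant the difference between the reactant and the product, each at its lowest located minimum; the comparison is of electronic energies in the gas phase; only the level of the energy changes: the geometries are those of B3LYP-D3(BJ)/def2-SVP. At M06-2X/def2-TZVP this step's reaction energy is -37.0 kcal/mol; at ωB97M-V/def2-TZVP it is -35.0 kcal/mol: the reaction energy shifts by +2.0 kcal/mol. Among the 253 steps counted for this class, the median shift is +2.2 kcal/mol and eight of ten fall between +1.8 kcal/mol and +2.6 kcal/mol; this step, one of those counted, lies inside that span. For a further step of this class, add 2.2 kcal/mol to the value at M06-2X/def2-TZVP, and the result estimates its reaction energy at ωB97M-V/def2-TZVP, allowing 0.4 kcal/mol, that span's farthest reach from its median; it is the shift's spread that the margin measures: how near either level comes to the true value is another matter. On this step: -37.0 kcal/mol plus 2.2 kcal/mol gives -34.8 kcal/mol; at ωB97M-V/def2-TZVP the calculation gives -35.0 kcal/mol; the difference, 0.2 kcal/mol, is inside the margin.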